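How far along its path does the saddle point of this step lie, and does that go with the rest of its class?

Let us begin at the reactant end of the path, where no bond has started to change, and read the whole step as drawn: `O=c1o[cH:1][c:8](C(F)(F)F)[cH:7][cH:9]1.C[C:6]#[C:3]Br>>C[C:6]1=[C:3](Br)[C@@H:1]2OC(=O)[C@H:9]1[CH:7]=[C:8]2C(F)(F)F`. As drawn, from left to right, this step is a Diels-Alder reaction of a 2-pyrone with an alkyne.

Take the two molecules one at a time. The pyrone, `O=c1[cH:9][cH:7][c:8](C(F)(F)F)[cH:1]o1`, is a six-membered ring of five carbons and one oxygen. One of those carbons is a carbonyl carbon, bonded to the ring oxygen on one side and to C9 on the other. Going round from the ring oxygen the other way, you meet C1, C8, C7 and C9. As drawn, C8-C1 and C9-C7 are the double bonds of that run of four carbons, and C7-C8 between them is single. C1 carries a hydrogen and is bonded to the ring oxygen. C9 carries a hydrogen and is bonded to the carbonyl carbon. C7 also carries a hydrogen. The trifluoromethyl group stands on C8, which is bonded to both C1 and C7.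

The alkyne, `C[C:6]#[C:3]Br`, is a short chain with a triple bond, C6-C3, at its centre. C6 bears a methyl group and C3 bears a bromine.

Now the changes. Two bonds form in this step, C9-C6 and C1-C3, and no bond breaks. The carbon next to the carbonyl carbon joins the methyl-bearing alkyne carbon, and the carbon next to the ring oxygen joins the bromine-bearing alkyne carbon. C8-C1 drops to a single bond, C9-C7 drops to a single bond, and C7-C8 rises to a double bond. C6-C3 goes from a triple bond to a double bond.

That gives the bridged product, `C[C:6]1=[C:3](Br)[C@@H:1]2OC(=O)[C@H:9]1[CH:7]=[C:8]2C(F)(F)F`. In it, C1 and C9 are the bridgeheads, joined by three bridges: the ring oxygen with the carbonyl carbon, C3 with C6, and C8 with C7. The bromine remains on C3, the methyl group on C6 and the trifluoromethyl group on C8.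

The calculation traces the path from the saddle point down to both ends, and what we want to know is how far the two new bonds have come at that point.

A bond's progress is the share made of its change in Wiberg bond order from end to end of the path; the energies, electronic, in the gas phase, at B3LYP-D3(BJ)/def2-SVP, count from the complex of the two partners. This step's barrier is 25.7 kcal/mol and its reaction energy -35.3 kcal/mol. At the saddle point C9-C6 measures 2.43 Å (bond order 0.24) and C1-C3 measures 2.12 Å (bond order 0.37). On the mean the two forming bonds have come 32% of their way at the saddle point; the 157 steps of its class computed alike show a median of 33%, eight of ten between 31% and 35%: this step lies at the lower edge of that span, within a point of its end. Cut in two at their median reaction energy, -31.9 kcal/mol, these steps part so: the more downhill half has its saddle points at a median of 32%, the other half at 34%: in this class the bonds have come less far at the saddle points of the more downhill steps; this step is of the more downhill half. Over 154 classes computed alike the classes' saddle points lie at a median of 26% in the most downhill third of the classes, by their median reaction energies (-108.0 kcal/mol to -35.0 kcal/mol), of 39% in the middle third and of 51% in the third at the uphill end (-10.0 kcal/mol to +38.3 kcal/mol); this step's class, at -31.9 kcal/mol, stands in the middle third; for related steps textbooks know this direction, the more downhill the earlier the saddle point, as the Hammond postulate. In this step's class the bonds have come within 2 points of the class's median in eight of ten or more of the steps: so much to allow for on a next step of the class; less far the more downhill that next step is.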